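`COC/[C:2](=[N:3]\C)[CH:6]=[C:4](C)[CH3:7]>>COC/[C:2]([NH:3]C)=[CH:6]/[C:4](C)=[CH2:7]`

`C/[N:3]=[C:2](\C#N)[CH:6]=[C:4](C)[CH3:7]>>C[NH:3]/[C:2](C#N)=[CH:6]\[C:4](C)=[CH2:7]`

Each of the two reactions drawn here, read from left to right, is a [1,5] sigmatropic shift of hydrogen from a methyl group, cis to the imine carbon and facing the lone pair of nitrogen, to the nitrogen of a 1-azadiene, giving a dienamine.

Both reactions share one skeleton. N3 carries a methyl group and is double-bonded to C2; C2 is joined to C6, C6 is double-bonded to C4, and C4 carries two methyl groups, one of which has C7 as its carbon. The hydrogen H7 starts on C7. In both reactions the H7-C7 bond breaks and the H7-N3 bond forms, and H7 passes from one end of the five-atom chain N3, C2, C6, C4, C7 to the other. Within that chain, C2-N3 drops to a single bond, C6-C2 rises to a double bond, C4-C6 drops to a single bond and C7-C4 rises to a double bond. One group differs between the two molecules, and it stands on C2: a methoxymethyl group in the methoxymethyl member, a cyano group in the cyano member. C2 is bonded directly to N3, the atom that receives H7. In each product, N3 bears the former H7 and its methyl group, C2 bears the varied group, and C4 bears its remaining methyl group and a methylene end, C7.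

Two barriers that lie 1.0 kcal/mol or less apart count as too close to call; the barriers are given at B3LYP-D3(BJ)/def2-SVP, in the gas phase, all of them; for either member a barrier is the height above the reactant at its lowest located minimum; each structure is optimised at B3LYP-D3(BJ)/def2-SVP, and the harmonic frequencies are computed on it at the same level; the free energies are for 298.15 K, each molecule taken as an ideal gas at 1 atm.

The barriers in electronic energy are 22.7 kcal/mol for the methoxymethyl member and 25.0 kcal/mol for the cyano member; the methoxymethyl member's is the lower by 2.3 kcal/mol.

In free energy, the methoxymethyl member has a barrier of 21.5 kcal/mol and the cyano member one of 23.1 kcal/mol; the methoxymethyl member's is the lower by 1.6 kcal/mol.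

Between electronic energy and free energy the two barriers move by -1.2 kcal/mol (the methoxymethyl member) and -1.9 kcal/mol (the cyano member); taken as the cyano member's barrier less the methoxymethyl member's, the gap is +2.3 kcal/mol in electronic energy and +1.6 kcal/mol in free energy, a move of 0.7 kcal/mol.

Across 97 counted pairs of 87 reactions in this class, 1.8 kcal/mol is the median size of a barrier's move and 0.3 kcal/mol that of a gap's; eight of ten gaps move by 0.7 kcal/mol or less; counted over the 61 pairs whose gap is called in electronic energy: the same order in free energy in 59, the other order in none, too close to call in 2; this pair is one of those counted.

As for a further pair of this class, carry the gap over from electronic energy to free energy unchanged and allow 0.7 kcal/mol, which covers eight cases of ten; against a gap's 0.3 kcal/mol, a barrier's own median move is 1.8 kcal/mol: twice as much or more; these numbers leave aside how near the harmonic treatment comes to the truth.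

Here the gap moves by 0.7 kcal/mol, which is within the allowance of 0.7 kcal/mol; the methoxymethyl member has the lower barrier in electronic energy and in free energy alike: the order holds.

How often such an estimate holds was counted on some computed cases of the class; for further cases it may hold less often.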